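`COC(OC)[CH2:4][C:3]Cl`

Where along its path does the saddle point of this step lie, and how does that position stand among the other steps of its class and their reaction energies?

Read off the drawn reactant, C3 bears one chlorine atom and is bonded to C4, and these two bonds are all that C3 has. C4, the neighbour of C3, bears two hydrogen atoms, of which one is here called H4, and it is bonded to a further carbon, the acetal carbon. That acetal carbon carries two methoxy groups and one hydrogen atom of its own. Both methoxy oxygens are attached one atom away from C4, and neither is bonded to C3 or C4 itself. The chlorine atom is thus the one atom other than carbon and hydrogen that sits directly on a reacting carbon.

The step as drawn is `COC(OC)[CH2:4][C:3]Cl>>COC(OC)/[CH:4]=[CH:3]\Cl`.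

As drawn, from left to right, this step is a 1,2-shift of hydrogen in a singlet carbene.

The reactant is the carbene, with C3 as its carbene carbon, and the product is an alkene. One molecule goes in and one comes out, with the same atoms on both sides, so the product is an isomer of the reactant. The hydrogen atom H4 moves from C4 to its neighbour C3. H4-C3 forms. H4-C4 breaks. C4-C3 rises to a double bond. In the product C3 bears the chlorine atom and the former H4, and C4 bears its remaining hydrogen atom and the acetal carbon. Each end of the new double bond thus carries one hydrogen atom and one group: the chlorine atom at C3, the acetal carbon with its two methoxy groups at C4. The chlorine atom remains on C3 throughout, and the acetal carbon remains on C4. The question thus comes down to the two bonds at H4: how far H4-C3 and H4-C4 have come at the saddle point of the path.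

At B3LYP-D3(BJ)/def2-SVP in the gas phase: electronic energies, counted from the minimum at the reactant end of the path; a bond's progress is the share made of its change in Wiberg bond order between the path's two ends. 11.8 kcal/mol is the barrier, -58.6 kcal/mol the reaction energy. At the saddle point H4-C3 measures 1.33 Å (bond order 0.44) and H4-C4 measures 1.30 Å (bond order 0.47).

At the saddle point the two forming and breaking bonds have come 46% of their way on the mean; its class, 74 steps computed alike, has a median of 48%, with eight of ten from 38% to 52%: this step lies inside that span. Cut in two at their median reaction energy, -53.6 kcal/mol, these steps part so: the more downhill half has its saddle points at a median of 44%, the other half at 51%: in this class the bonds have come less far at the saddle points of the more downhill steps; this step is of the more downhill half. Three classes computed alike, in the order of their median reaction energies, each with that median and with the median of how far the bonds have come at its saddle points: this step's own class, 74 steps: -53.6 kcal/mol, 48%; 53 steps of the kind a [2+2] cycloaddition of a ketene with an alkene to a cyclobutanone: -28.4 kcal/mol, 41%; 82 steps of the kind a loss of dihydrogen from a cyclohexa-1,4-diene to an arene: -2.6 kcal/mol, 48%. A next step of this step's class has 10 points to allow for around the class's median: eight of ten or more of its steps keep within that; less far the more downhill that next step is.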